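For `FC(F)(F)c1ccc([N:9]=[N+:8]=[N-:3])cc1.C[C:6]#[CH:2]>>C[c:6]1[n:9](-c2ccc(C(F)(F)F)cc2)[n:8][n:3][cH:2]1`, which bonds change between which atoms, and what barrier does the calculation give for this step?

Two bonds have to be made, N9-C6 and N3-C2, and three bonds stay in place at reduced order, N9-N8, N8-N3 and C6-C2. As drawn, from left to right, this step is a 1,3-dipolar cycloaddition of an azide to an alkyne.

The azide is `FC(F)(F)c1ccc([N:9]=[N+:8]=[N-:3])cc1`: a benzene ring with the azide chain on one carbon and the trifluoromethyl group on the ring carbon opposite it. The chain runs N9, N8, N3. N9 is the atom joined to the benzene ring, N8 is the middle atom and carries a formal positive charge, and N3 is the free end and carries a formal negative charge. N9-N8 and N8-N3 are both drawn as double bonds. The alkyne is `C[C:6]#[CH:2]`, with C6-C2 drawn as a triple bond. C6 is the inner alkyne carbon and bears the methyl group; C2 is the end carbon and bears one hydrogen. The pairing as drawn is N9 with C6 and N3 with C2.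

The product `C[c:6]1[n:9](-c2ccc(C(F)(F)F)cc2)[n:8][n:3][cH:2]1` has a new five-membered ring of N9, N8, N3, C2 and C6, and the formal charges of the azide chain are gone. N9 bears the benzene ring with its trifluoromethyl group, C6 bears the methyl group, C2 bears its hydrogen, and N8 and N3 bear no substituent.

On geometries from B3LYP-D3(BJ)/def2-SVP throughout: electronic energies in the gas phase, with barriers from the separated molecules. The barrier of this step: 14.0 kcal/mol at B3LYP-D3(BJ)/def2-SVP; 17.3 kcal/mol at B3LYP-D3(BJ)/def2-TZVP; the move, +3.3 kcal/mol. That move has a median of +3.6 kcal/mol in its class (131 steps computed alike) and runs from +3.0 kcal/mol to +4.9 kcal/mol in eight of ten: this step lies inside that span. Add the class's median to a barrier at B3LYP-D3(BJ)/def2-SVP: in eight of ten or more of these steps the sum lay within 1.3 kcal/mol of the barrier at B3LYP-D3(BJ)/def2-TZVP; on a next step of the class allow for as much. For this step the sum is 17.6 kcal/mol and the barrier at B3LYP-D3(BJ)/def2-TZVP 17.3 kcal/mol: 0.3 kcal/mol apart, within the allowance; taken as it is, the barrier at B3LYP-D3(BJ)/def2-SVP misses that at B3LYP-D3(BJ)/def2-TZVP by 3.3 kcal/mol; this step is one of the 131 steps counted.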